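I start with what is drawn. The diene is `CS/[CH:5]=[CH:8]/[CH:2]=[CH2:7]`: a methylthio group sits on C5, and the far end, C7, is a bare methylene. The aldehyde is `Clc1ccccc1[CH:1]=[O:4]` in one member and `C1COC([CH:1]=[O:4])O1` in the other. C1 is the carbonyl carbon in both, and O4 is its oxygen. The first reaction as drawn is `CS/[CH:5]=[CH:8]/[CH:2]=[CH2:7].Clc1ccccc1[CH:1]=[O:4]>>CS[C@@H:5]1[CH:8]=[CH:2][CH2:7][C@H:1](c2ccccc2Cl)[O:4]1`, and the second is `CS/[CH:5]=[CH:8]/[CH:2]=[CH2:7].C1COC([CH:1]=[O:4])O1>>CS[C@H:5]1[CH:8]=[CH:2][CH2:7][C@@H:1](C2OCCO2)[O:4]1`. I read two new bonds: C7-C1 forms and C5-O4 forms. A six-membered ring closes. In the drawing C2-C8 rises to a double bond, and C7-C2, C8-C5 and C1-O4 each drop to a single bond.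

The one change sits on C1: a 2-chlorophenyl group or a 1,3-dioxolan-2-yl group. C1 is a reacting atom, so the varied group stands directly on the new ring.

What should that do? The forecaster reasoned that the diene would supply electrons and the aldehyde would accept them. It argued that the barrier would hang mainly on how electron-poor and accessible C1 is. The two oxygens on the atom next to C1 should withdraw density through the sigma framework. That group should offer no conjugation to stabilize the starting aldehyde. The 2-chlorophenyl ring should stabilize its aldehyde by conjugation and spread the acceptor orbital over the ring. The forecaster concluded that the 1,3-dioxolan-2-yl member would have the lower barrier by a clear margin.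

In the calculation that follows, unless the sentence names something else, read every energy as electronic energy at ωB97M-V/def2-TZVP on geometries from B3LYP-D3(BJ)/def2-SVP in the gas phase and every barrier as measured from the separated molecules. The blind forecast that the 1,3-dioxolan-2-yl member would have the lower barrier holds: the barrier in electronic energy above the separated molecules at ωB97M-V/def2-TZVP//B3LYP-D3(BJ)/def2-SVP in the gas phase for the 1,3-dioxolan-2-yl member, 13.6 kcal/mol, is lower than that for the 2-chlorophenyl member, 17.4 kcal/mol. Set side by side, the barrier in electronic energy above the separated molecules at ωB97M-V/def2-TZVP//B3LYP-D3(BJ)/def2-SVP in the gas phase of the 1,3-dioxolan-2-yl member lies 3.8 kcal/mol below that of the 2-chlorophenyl member. On the size of that gap, the blind forecast of 2.0 kcal/mol for the gap by which the 1,3-dioxolan-2-yl member would lie below the other, both barriers taken in electronic energy above the separated molecules at ωB97M-V/def2-TZVP//B3LYP-D3(BJ)/def2-SVP in the gas phase, came out 1.8 kcal/mol too small, which counts as a hit.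

Now I look inside each transition state. Bond orders are Wiberg bond orders in the IAO basis, at B3LYP-D3(BJ)/def2-SVP. Each transition state is endo, with a ring of six reacting atoms.

The varied group stands on C1. The bond to ask about next is C7-C1. The share of its change in bond order that C7-C1 has made at the transition state of the 2-chlorophenyl member, 54%, and that at the transition state of the 1,3-dioxolan-2-yl member, 52%, are about the same. Then I take the other new bond, C5-O4, at the carbonyl oxygen. The share of its change in bond order that C5-O4 has made at the transition state of the 1,3-dioxolan-2-yl member, 19%, is smaller than that at the transition state of the 2-chlorophenyl member, 28%. Within each member I compare the pair. At the transition state of the 2-chlorophenyl member, C5-O4 is less advanced than C7-C1, and at the transition state of the 1,3-dioxolan-2-yl member, C5-O4 is less advanced than C7-C1.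

How evenly do the two bonds change? The synchronicity at the transition state of the 2-chlorophenyl member, 0.69, is larger than that at the transition state of the 1,3-dioxolan-2-yl member, 0.53. Now I take both new bonds at once. The two forming bonds have made 41% of their change in bond order on average at the transition state of the 2-chlorophenyl member, while the two forming bonds have made 36% of their change in bond order on average at the transition state of the 1,3-dioxolan-2-yl member.

Where does each saddle point stand on the path? The transition state of the 2-chlorophenyl member is central, and the transition state of the 1,3-dioxolan-2-yl member is early.

Where does the step end? The reaction energy in electronic energy between the separate, relaxed molecules of the two sides at ωB97M-V/def2-TZVP//B3LYP-D3(BJ)/def2-SVP in the gas phase for the 2-chlorophenyl member, -26.9 kcal/mol, is higher than that for the 1,3-dioxolan-2-yl member, -32.1 kcal/mol.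

One last comparison of barriers. The barrier in electronic energy above the separated molecules at B3LYP-D3(BJ)/def2-SVP in the gas phase for the 2-chlorophenyl member, 12.7 kcal/mol, is higher than that for the 1,3-dioxolan-2-yl member, 6.8 kcal/mol.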